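What sits around the bonds that change in `F[C:4]1=[C:2](F)[C:3](=[O:5])[C:10](=[O:8])[O:7]1>>[O+:8]#[C-:10].F[C:4](=[O:7])[C:2](F)=[C:3]=[O:5]`? The reactant is a five-membered ring. C10 carries the carbonyl oxygen O8 and is bonded to both O7 and C3, and C3 carries the carbonyl oxygen O5. C2 and C4 each bear a fluorine and are joined by the ring's double bond. Two bonds break, O7-C10 and C10-C3, and C10 leaves with O8.

The step drawn here, read from left to right, is a loss of carbon monoxide from a furan-2,3-dione to an alpha-oxoketene.

What should this step cost? The forecaster pictured a single transition state in which C10 would leave as carbon monoxide. It reasoned that two sigma bonds breaking in one step should be paid for only in part by the forming carbon-oxygen triple bond and the ketene. The forecaster argued that the barrier should lie above that of a simple retro-addition and below that of a plain homolysis. The forecaster expected stable carbon monoxide to be offset by a high-energy ketene, and it thought the acyl fluoride would give back some stabilization. It expected the electronic reaction energy to be uphill.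

Before any number, the setting has to be fixed: the setting, unless another is named: electronic energy, ωB97M-V/def2-TZVP//B3LYP-D3(BJ)/def2-SVP, the gas phase, with a barrier measured from the reactant at its lowest located minimum. How high is the saddle point, then? The calculation arrives at a barrier that comes to 16.0 kcal/mol in electronic energy above the reactant at its lowest located minimum at ωB97M-V/def2-TZVP//B3LYP-D3(BJ)/def2-SVP in the gas phase. The blind forecast of 39.0 kcal/mol for the barrier in electronic energy above the reactant at its lowest located minimum at ωB97M-V/def2-TZVP//B3LYP-D3(BJ)/def2-SVP in the gas phase turned out 23.0 kcal/mol too high.

Is the bare electronic figure the only barrier at hand? Zero-point energy brings a barrier that comes to 13.3 kcal/mol in electronic energy with zero-point energy above the reactant at its lowest located minimum at ωB97M-V/def2-TZVP//B3LYP-D3(BJ)/def2-SVP in the gas phase. The next kind of energy in line carries a barrier that comes to 14.0 kcal/mol in enthalpy above the reactant at its lowest located minimum at ωB97M-V/def2-TZVP//B3LYP-D3(BJ)/def2-SVP in the gas phase. The next rung is a barrier that comes to 12.0 kcal/mol in free energy (harmonic, 1 atm) above the reactant at its lowest located minimum at ωB97M-V/def2-TZVP//B3LYP-D3(BJ)/def2-SVP in the gas phase. What does the treatment of the low modes do? Their separate handling gives a barrier that comes to 12.3 kcal/mol in free energy (low modes after Grimme, 1 atm) above the reactant at its lowest located minimum at ωB97M-V/def2-TZVP//B3LYP-D3(BJ)/def2-SVP in the gas phase.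

One choice remains open. A standard state is the reference pressure or concentration at which each species enters a free energy. For the harmonic modes, the other reference gives a barrier that comes to 12.0 kcal/mol in free energy (harmonic, 1 M) above the reactant at its lowest located minimum at ωB97M-V/def2-TZVP//B3LYP-D3(BJ)/def2-SVP in the gas phase. With the low modes handled separately, it gives a barrier that comes to 12.3 kcal/mol in free energy (low modes after Grimme, 1 M) above the reactant at its lowest located minimum at ωB97M-V/def2-TZVP//B3LYP-D3(BJ)/def2-SVP in the gas phase.

From where is the count taken? A second zero stands on the path itself, and there the calculation has a barrier that comes to 16.0 kcal/mol in electronic energy above the minimum at the reactant end of the path at ωB97M-V/def2-TZVP//B3LYP-D3(BJ)/def2-SVP in the gas phase.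

Where does the step lead? The path ends with a 2.9 kcal/mol reaction energy in electronic energy between the minima at the two ends of the path at ωB97M-V/def2-TZVP//B3LYP-D3(BJ)/def2-SVP in the gas phase. The products apart show a 4.1 kcal/mol reaction energy in electronic energy between the separate, relaxed molecules of the two sides at ωB97M-V/def2-TZVP//B3LYP-D3(BJ)/def2-SVP in the gas phase. The geometry method itself gives an 8.7 kcal/mol reaction energy in electronic energy between the minima at the two ends of the path at B3LYP-D3(BJ)/def2-SVP in the gas phase. The blind forecast of 8.0 kcal/mol for the reaction energy in electronic energy between the separate, relaxed molecules of the two sides at ωB97M-V/def2-TZVP//B3LYP-D3(BJ)/def2-SVP in the gas phase turned out 3.9 kcal/mol too high.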